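Look at what sits on the reacting atoms in `[N-:3]=[N+:6]=[O:9].c1ccc(CC[C:7]#[CH:2])cc1>>c1ccc(CC[c:7]2[n:3][n:6][o:9][cH:2]2)cc1`. As drawn, from left to right, this step is a 1,3-dipolar cycloaddition of nitrous oxide to an alkyne. What do you have on the left? Two molecules. Take nitrous oxide: a chain of three atoms, N3, N6 and O9, drawn with double bonds N3-N6 and N6-O9, a formal negative charge on N3 and a formal positive charge on N6. Neither end of that chain bears a substituent. The other molecule is a terminal alkyne: C2 carries one hydrogen, and C7 carries a chain of two methylene groups that ends in a phenyl ring. Which end of nitrous oxide meets which carbon? As drawn, O9 meets the hydrogen-bearing C2, and N3 meets the chain-bearing C7. On the right you have one molecule, uncharged as drawn, with a five-membered ring of two carbons, two nitrogens and one oxygen. What is new there? O9-C2 forms, and N3-C7 forms. What is gone? The drawing marks no bond as broken; C2-C7, the triple bond of the alkyne, stands as a ring bond on the right, in the ring C7, N3, N6, O9, C2.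

One set of geometries, optimised at B3LYP-D3(BJ)/def2-SVP, serves both levels; reaction energies are differences between the separate, relaxed molecules of the two sides; the energies are electronic, in the gas phase. For this step the calculation gives a reaction energy of -41.1 kcal/mol at B3LYP/def2-SVP and of -46.0 kcal/mol at B3LYP-D3(BJ)/def2-SVP; the shift is -4.9 kcal/mol. For this class (119 counted steps), the median shift is -4.3 kcal/mol and eight of ten fall between -6.0 kcal/mol and -3.9 kcal/mol; this step is among those counted and lies inside that span. For a further step of this class, take 4.3 kcal/mol off its reaction energy at B3LYP/def2-SVP to estimate the one at B3LYP-D3(BJ)/def2-SVP, with a margin of 1.7 kcal/mol (how far that span reaches from its median); the margin is on the shift between the two levels alone, not on how accurate either level is. This step by the rule: -41.1 kcal/mol less 4.3 kcal/mol comes to -45.4 kcal/mol; the value computed at B3LYP-D3(BJ)/def2-SVP is -46.0 kcal/mol; the two values lie 0.6 kcal/mol apart, inside the margin; without the median shift the two values lie 4.9 kcal/mol apart.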